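I start with the drawing: `F[C:7]1=[CH:10][CH2:3][CH2:12][CH:4]=[CH:13]1.CN1C(=O)[CH:9]=[CH:5]C1=O>>F[c:7]1[cH:10][cH:3][cH:12][cH:4][cH:13]1.CN1C(=O)[CH2:9][CH2:5]C1=O`. On the left stands `F[C:7]1=[CH:10][CH2:3][CH2:12][CH:4]=[CH:13]1`, a six-membered ring with fluorine on C7. C7 is joined to C10 and C13. C7-C10 is drawn double, and so is C4-C13. C3 and C12 are neighbouring methylene carbons of that ring, and they carry the named hydrogens: H3 on C3, H12 on C12. C3 is two ring bonds from C7, and C12 stands opposite C7. On the right stands `CN1C(=O)[CH:9]=[CH:5]C1=O`, a five-membered ring with a methyl group on nitrogen and two carbonyl groups. C9-C5 is the drawn double bond, and each of its carbons has a carbonyl carbon as neighbour.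

The step drawn here, read from left to right, is a transfer of two hydrogens from a dihydroarene to an alkene, drawn as one step.

I read the changes off. H3-C9 and H12-C5 form. H3-C3 and C12-H12 break. C9-C5 drops to a single bond. The left ring comes out as `F[c:7]1[cH:10][cH:3][cH:12][cH:4][cH:13]1`, the right one as `CN1C(=O)[CH2:9][CH2:5]C1=O`, with the fluorine still on C7 and the methyl group still on nitrogen. Two hydrogens have to move from one ring to the other. H3 goes from C3 to C9. H12 goes from C12 to C5.

Before any number I fix my terms. Unless something else is named, an energy here is an electronic energy at B3LYP-D3(BJ)/def2-SVP in the gas phase, and a barrier is counted from the complex of the two partners. By bond order is meant the Wiberg bond order in the IAO basis, by charge the IAO charge.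

Now I follow the path from the left. I keep my eye on H3 and H12 and on the four carbons around them. In the calculation, at 25% of the stretch of the path in which the bonds change the electronic energy at B3LYP-D3(BJ)/def2-SVP in the gas phase is 16.5 kcal/mol above the complex of the two partners, with H3-C9 at 1.77 Å (bond order 0.10), H12-C5 at 1.77 Å (0.10), H3-C3 at 1.12 Å (0.82), C12-H12 at 1.12 Å (0.82).

How high does the path go? The climb to the transition state comes out as a barrier in electronic energy above the complex of the two partners at B3LYP-D3(BJ)/def2-SVP in the gas phase that comes to 24.7 kcal/mol. Beside it I place a barrier in electronic energy above the complex of the two partners at ωB97M-V/def2-TZVP//B3LYP-D3(BJ)/def2-SVP in the gas phase that comes to 33.4 kcal/mol.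

Where does the transition state lie? The transition state lies at 49% of the stretch of the path in which the bonds change. Judged by how far the bond changes have come, the transition state is early.

How do H3-C9, H12-C5, H3-C3 and C12-H12 stand there? The calculation has it that at 49% of the stretch of the path in which the bonds change the electronic energy at B3LYP-D3(BJ)/def2-SVP in the gas phase is 24.7 kcal/mol above the complex of the two partners, with H3-C9 at 1.48 Å (bond order 0.36), H12-C5 at 1.49 Å (0.35), H3-C3 at 1.30 Å (0.54), C12-H12 at 1.29 Å (0.55).

Which of the two new bonds has come further at the transition state? H3-C9 and H12-C5 are about equally far along at the transition state.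

Do H3-C9 and H12-C5 change together, or one after the other? Along the path H3-C9 and H12-C5 change together. And H3-C3 and C12-H12, do they change together as well? Along the path H3-C3 and C12-H12 change together. Along the path the bonds change in one stage.

I turn to the former H3 on C9 and the former H12 on C5. Next on the path, at 94% of the stretch of the path in which the bonds change the electronic energy at B3LYP-D3(BJ)/def2-SVP in the gas phase is 20.8 kcal/mol below the complex of the two partners, with H3-C9 at 1.09 Å (bond order 0.86), H12-C5 at 1.09 Å (0.86), H3-C3 at 1.85 Å (0.05), C12-H12 at 1.85 Å (0.05). The point at 94% of that stretch is not the path's end: its energy stands 21.4 kcal/mol above the minimum at the product end of the path. The step has a -42.2 kcal/mol reaction energy in electronic energy between the minima at the two ends of the path at B3LYP-D3(BJ)/def2-SVP in the gas phase.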